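`Fc1ccc([C:8]#[N+:9][N-:4][CH:3]=[CH2:2])cc1`

Which bonds have to be made and broken among C8, N9, N4, C3 and C2 in `Fc1ccc([C:8]#[N+:9][N-:4][CH:3]=[CH2:2])cc1>>Fc1ccc([C:8]2=[N:9][N:4]=[CH:3][CH2:2]2)cc1`?

As drawn, from left to right, this step is a 1,5-electrocyclisation of an N-vinyl nitrile imine.

One new bond has to be made: C8-C2 forms, joining the two ends of a chain of five atoms. No bond breaks outright. The other bonds on the chain are a matter of order. C3-C2 drops to a single bond. N4-C3 rises to a double bond. C8-N9 is drawn triple on the left and double on the right. N4-N9 is drawn single on both sides.

What sits at each of these atoms in the reactant? C8 carries one substituent, a phenyl ring with fluorine para to the point of attachment, and its remaining bonds all go to N9. N9 bears a formal positive charge and N4 a formal negative charge. N4 carries the vinyl group, in which C3 holds one hydrogen and C2, the methylene end, holds two. The aryl ring and its fluorine are drawn alike on both sides, and every hydrogen stays on its atom.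

What does the product hold that is new? It holds a five-membered ring, closed by C8-C2, with N4 and N9 adjacent in it. C2 is now a ring methylene, and the molecule bears no formal charges.

The geometries come from B3LYP-D3(BJ)/def2-SVP; the barriers, electronic energies in the gas phase, count from the reactant at its lowest located minimum.

Between M06-2X/def2-TZVP and ωB97M-V/def2-TZVP this step's barrier moves by -5.1 kcal/mol: from 17.8 kcal/mol to 12.7 kcal/mol.

Of its class 99 steps are computed alike: for them that move has a median of -4.1 kcal/mol, and eight of ten lie between -5.1 kcal/mol and -3.7 kcal/mol: this step lies at the lower edge of that span.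

What to allow for on a next step of this class computed alike: 1.0 kcal/mol around the barrier at M06-2X/def2-TZVP with the class's median added, as in eight of ten or more of these steps.

For this step the sum is 13.7 kcal/mol and the barrier at ωB97M-V/def2-TZVP 12.7 kcal/mol: 1.0 kcal/mol apart, within the allowance; taken as it is, the barrier at M06-2X/def2-TZVP misses that at ωB97M-V/def2-TZVP by 5.1 kcal/mol; this step is itself among the 99 steps counted.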